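`CO[C:5](=[CH2:3])[O:2][CH2:9]/[CH:8]=[CH:6]/OC(C)=O`

The bonds that change lie in a ring of six atoms, C3, C5, O2, C9, C8 and C6, which the calculation finds in a boat shape at the transition state. In the reactant `CO[C:5](=[CH2:3])[O:2][CH2:9]/[CH:8]=[CH:6]/OC(C)=O` these atoms make an open chain. C3 and C6 are its two unjoined ends. C3 is the terminal methylene carbon of a double bond to C5. C5 carries a methoxy group and O2. O2 is joined through the methylene carbon C9 to the C8 and C6 double bond, and C6 bears an acetoxy group. To reach the product `CO[C:5]([CH2:3][C@@H:6](OC(C)=O)[CH:8]=[CH2:9])=[O:2]`, C3-C6 forms and O2-C9 breaks. Around the ring, C5-O2 rises to a double bond, C9-C8 rises to a double bond, C3-C5 drops to a single bond and C8-C6 drops to a single bond. The product is a methyl ester with a vinyl group on the new stereocentre C6.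

How high does this saddle point stand, and from which point is that height counted? A convention is needed for the answer: unless something else is named, an energy here is an electronic energy at ωB97M-V/def2-TZVP on geometries from B3LYP-D3(BJ)/def2-SVP in the gas phase, and a barrier is counted from the reactant at its lowest located minimum. On that footing the step has a barrier in electronic energy above the reactant at its lowest located minimum at ωB97M-V/def2-TZVP//B3LYP-D3(BJ)/def2-SVP in the gas phase that comes to 26.1 kcal/mol.

The lowest minimum of the reactant is one starting point; the minimum at which the path itself ends on the reactant side is another. From that second point the calculation gives a barrier in electronic energy above the minimum at the reactant end of the path at ωB97M-V/def2-TZVP//B3LYP-D3(BJ)/def2-SVP in the gas phase that comes to 23.8 kcal/mol.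

What do other levels make of the same geometries? Set side by side, the barrier in electronic energy above the reactant at its lowest located minimum in the gas phase, always with the saddle point and the minima on both sides as optimised at B3LYP-D3(BJ)/def2-SVP, comes to 21.1 kcal/mol at B3LYP-D3(BJ)/def2-SVP, 27.6 kcal/mol at M06-2X/6-31G(d), 27.4 kcal/mol at M06-2X/def2-TZVP, 24.0 kcal/mol at PBE0-D3(BJ)/def2-SVP and 26.1 kcal/mol at ωB97M-V/def2-TZVP. Against the level of the geometry itself, in electronic energy in the gas phase, the change from B3LYP-D3(BJ)/def2-SVP to PBE0-D3(BJ)/def2-SVP//B3LYP-D3(BJ)/def2-SVP raises the barrier, counted from the reactant at its lowest located minimum, by 2.9 kcal/mol. With a further functional, in electronic energy in the gas phase, the change from B3LYP-D3(BJ)/def2-SVP to M06-2X/6-31G(d)//B3LYP-D3(BJ)/def2-SVP raises the barrier, counted from the reactant at its lowest located minimum, by 6.5 kcal/mol. For the same functional in the other basis, in electronic energy in the gas phase, the change from B3LYP-D3(BJ)/def2-SVP to M06-2X/def2-TZVP//B3LYP-D3(BJ)/def2-SVP raises the barrier, counted from the reactant at its lowest located minimum, by 6.3 kcal/mol.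

What remains is the medium. For toluene, going from the gas phase to a conductor-like polarizable continuum model of toluene at B3LYP-D3(BJ)/def2-SVP, in electronic energy, moves the barrier, counted from the reactant at its lowest located minimum, by 0.7 kcal/mol, which counts as about the same. In the second description of that solvent, going from the gas phase to the SMD (solvation model based on density) continuum model of toluene at B3LYP-D3(BJ)/def2-SVP, in electronic energy, moves the barrier, counted from the reactant at its lowest located minimum, by 0.8 kcal/mol, which counts as about the same. For acetonitrile, going from the gas phase to a conductor-like polarizable continuum model of acetonitrile at B3LYP-D3(BJ)/def2-SVP, in electronic energy, lowers the barrier, counted from the reactant at its lowest located minimum, by 1.2 kcal/mol. Finally, going from the gas phase to the SMD (solvation model based on density) continuum model of acetonitrile at B3LYP-D3(BJ)/def2-SVP, in electronic energy, lowers the barrier, counted from the reactant at its lowest located minimum, by 1.2 kcal/mol.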